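The ring ketone, its isopropenyl group, the exocyclic carbon-carbon double bond on that ring and the carbon bearing a pair of methyl groups stay untouched on both sides of the step, and the tether joining them keeps its order of atoms: `[RhH:3]<-1(<-[C-]#[O+])(<-[C-]#[O+])(<-[CH2:4]=[CH:2]1CC(C)(C)/C=C1/C(=O)CC[C@H]1C(=C)C)<-[P](C)(C)c1ccccc1>>[Rh:3](<-[C-]#[O+])([C@H:2](CC(/C=C1\[C@H](C(=C)C)CCC1=O)(C)C)[CH3:4])(<-[C-]#[O+])<-[P](C)(c1ccccc1)C`

As drawn, the step is an insertion of an alkene into a rhodium-hydrogen bond that gives the branched alkyl. In the start, the terminal alkene of the chain, made up of C2 and C4, sits on the metal beside H3. Arrows in the drawing mark atoms through which ligands lend electrons to the metal, and arrows from neighbouring carbons stand together for one side-on hold. OrbMol v2 (a neural network potential) produced both energies and geometries. The ligands of Rh3 at the start include dimethylphenylphosphine and two carbon monoxide ligands. The organic chain reaches the metal through its terminal alkene alone, with the ring alkene and the ketone oxygen left free of Rh3. In the final form, Rh3 carries C2 through a single bond, C4 has become a methyl group on C2, and C2 has become a stereocentre. By the drawing, C4-H3 forms, and Rh3-H3 and Rh3-C4 break. The link between Rh3 and C2 stays on both sides, and C2 serves as the pivot of the step.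

The drawing leaves the geometry open. How does the alkene lie against the metal-hydrogen bond before anything moves? The alkene starts turned across the bond from Rh3 to H3 and must line up on the way. How far has H3 travelled from the metal toward C4 along the path? In the first minimum Rh3-H3 is 1.56 Å, at the saddle point 1.63 Å, and C4-H3 runs from 1.59 Å at the saddle to 1.09 Å in the second minimum. What becomes of the metal's hold on the alkene? At the saddle point Rh3-C4 reads 2.26 Å, and at the transition state Rh3-C2 reads 2.16 Å. What shape do Rh3, C2, C4 and H3 take at the saddle? The angle C2-Rh3-H3 measures 78° at the saddle point, and the angle Rh3-H3-C4 measures 89° at the saddle. Does the alkene bond give way as the hydrogen arrives? In the first minimum C2-C4 is 1.39 Å, at the saddle point 1.42 Å, in the second minimum 1.53 Å.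

What remains is the height of the path. OrbMol v2 was fitted to ωB97M-V/def2-TZVPD, and a small network taught at that level on like steps corrected the electronic energies. The electronic energies include no zero-point energy, and a hydrogen moves in this step. Gas-phase electronic energy is meant, measured from the starting minimum. The path crosses a saddle point 15.1 kcal/mol above the start. The barrier belongs to a single starting conformer. Counted from the start, the final form is 1.9 kcal/mol lower. Forms with the ligands rearranged were not computed. The earlier and later steps of the cycle were not computed.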